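The two reactants are `C[CH2:9][C:5]#N` and `O=[CH:2][NH:8]O`. In the first, the methylene carbon C9 carries a methyl group on one side and the cyano carbon C5 on the other. In the second, the nitrogen N8 bears a hydrogen and a hydroxyl group and is bonded to the formyl carbon C2, which has its own hydrogen and a carbonyl oxygen. The products are `C[CH2:9][CH:2]=O` and `N#[C:5][NH:8]O`. Set side by side, the two drawings show an exchange of partners. C9-C5 breaks and N8-C2 breaks. C9-C2 forms and C5-N8 forms. The cyano group is thus found on nitrogen in one product, and the formyl group on the ethyl carbon in the other. The four reacting atoms form a ring of four at the transition state.

What would one expect from these drawings alone? The forecaster reasoned that a four-centre exchange between two closed-shell molecules should be costly, and it reasoned that no weak or strongly polarised bond was at hand to help. It thought that the cyano carbon could carry some negative charge while it changes partners, and it thought that N8 could act as a fair nucleophile toward C5. The forecaster judged that this help would be slight. For the geometry, the forecaster pictured the alkyl fragment being released as the cyano group swings toward nitrogen, so it expected a long C9-C5 distance. It expected the lone pair on N8 to engage C5 only in part, so that C5-N8 would still be stretched. From these two distances the forecaster concluded that the cleavage of C9-C5 would be further advanced than the formation of C5-N8.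

The geometry of the saddle point comes next, where the calculation gives 2.19 Å for C9-C2 and 1.45 Å for C5-N8 and 2.01 Å for C9-C5 and 1.60 Å for N8-C2 at the transition state. On the breaking carbon-carbon bond: the forecast of 2.10 Å for C9-C5 came out 0.09 Å too long, which counts as a hit. On the new bond to nitrogen: the forecast of 1.90 Å for C5-N8 came out 0.45 Å too long.

Distances of different bond types are awkward to set against one another, and bond orders serve as a common scale. Throughout, charges are IAO charges and bond orders are Wiberg bond orders in the IAO basis, at B3LYP-D3(BJ)/def2-SVP on the data set's geometries. For the two bonds at the cyano carbon the calculation gives a bond order of 0.88 for C5-N8 at the transition state and a bond order of 0.42 for C9-C5. For the two bonds at the formyl carbon it gives a bond order of 0.32 for C9-C2 and a bond order of 0.72 for N8-C2. Expressed as shares of each bond's own change, C5-N8 has made 74% of its change in bond order, and C9-C5 has made 60% of its change in bond order. For the other pair, C9-C2 has made 32% of its change in bond order, and N8-C2 has made 43% of its change in bond order. Among the two forming bonds the comparison is clear: at the transition state, C5-N8 is further along than C9-C2. At the methylene carbon, at the transition state, C9-C2 is less advanced than C9-C5. On the pair at C5: the blind forecast that C9-C5 would be further along than C5-N8 at the transition state has the numbers leaning against it: they put C5-N8 ahead, though not by enough on every measure for a firm call. As to where the saddle point stands between the two sides, on average the four forming and breaking bonds stand at 52% of their change in bond order at the transition state, and this is a central transition state.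

How is charge spread over the ring? For the methylene carbon and the formyl carbon the calculation gives C9 with a charge of -0.38 e at the transition state and C2 with a charge of 0.27 e. The other two ring atoms appear as C5 with a charge of 0.14 e and N8 with a charge of 0.03 e.

Only now the energies, for which a convention is needed: barriers are counted from the separate reactants, each as the data set optimised it on its own; unless something else is named they are given in electronic energy, in the gas phase, at B3LYP-D3/TZVP. The RGD1 data set gives the energies, at B3LYP-D3/TZVP; ours, on the set's geometries, are the bond orders and charges, at B3LYP-D3(BJ)/def2-SVP; the set assigned the saddle point to this reaction with a trained classifier, and it reports no path followed from it at a DFT level. What is shown, therefore, is a stationary structure and its assignment as described. The calculation gives a 99.7 kcal/mol barrier in electronic energy at B3LYP-D3/TZVP in the gas phase (above the separate reactants, each as the data set optimised it on its own). On the height of the barrier: the blind forecast of 65.0 kcal/mol for the barrier in electronic energy at B3LYP-D3/TZVP in the gas phase (above the separate reactants, each as the data set optimised it on its own) came out 34.7 kcal/mol too low. For the two sides compared, the calculation gives a reaction energy of 22.3 kcal/mol in electronic energy at B3LYP-D3/TZVP in the gas phase (between the molecules of the two sides, each as the data set optimised it on its own). For the back reaction it gives a 77.4 kcal/mol reverse barrier in electronic energy at B3LYP-D3/TZVP in the gas phase (above the separate products, each as the data set optimised it on its own).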